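How do I read this step from its structures, and what does its barrier tell me about a further step of the same class?

Take the drawing as it stands and look at what sits on the reacting atoms: `C[N@@+:9](c1cccc(F)c1)([CH2:1][C:2]#[CH:7])[O-:3]>>C[N:9](c1cccc(F)c1)[O:3][CH:7]=[C:2]=[CH2:1]`. The step drawn here, read from left to right, is a [2,3] shift of propargylamine N-oxides to O-allenyl hydroxylamines.

Start at N9, the centre of the reactant. It carries four different groups: a methyl group, a phenyl ring with fluorine meta to the nitrogen, the oxygen O3 and the methylene carbon C1. As drawn, N9 has a formal positive charge and O3 a formal negative charge, and O3 is bonded to N9 alone. C1 bears two hydrogens and is joined to C2. C2 is joined by a triple bond to C7, the terminal alkyne carbon, which bears one hydrogen.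

Now the changes. The bond C7-O3 forms, joining the oxygen to that terminal carbon. The bond C1-N9 breaks, parting the methylene carbon from the nitrogen. In the same step C2-C1 rises to a double bond, and the triple bond C7-C2 becomes a double bond.

New in the product is an allene, with C2 doubly bonded to both C1 and C7. C1 is now a terminal methylene, and C7 bears O3 and one hydrogen. O3 links C7 to N9, which now bears three groups, and the formal charges are gone.

The two barriers are taken from the reactant at its lowest located minimum; one level serves throughout, B3LYP-D3(BJ)/def2-SVP, for geometries and harmonic frequencies too; free energies are for an ideal gas at 1 atm, 298.15 K; in this class one molecule passes through the saddle point. The Gibbs free energy of activation is the electronic barrier plus the changes in zero-point energy and thermal enthalpy, plus the entropy term, which is minus the temperature times the change in entropy. This step's barrier is 12.5 kcal/mol in electronic energy and 10.5 kcal/mol in free energy: a correction of -2.0 kcal/mol. A lone molecule gives up neither its translation nor much of its rotation on the way up, so the entropy term stays small: -0.4 kcal/mol. Over 36 counted steps of the class: a median correction of -1.8 kcal/mol, -2.1 kcal/mol to -0.8 kcal/mol for four in five; this step's correction lies inside that range. Take 1.8 kcal/mol off a further step's electronic barrier to estimate its barrier in free energy; of the class's counted steps at least four in five lay within the margin, 1.0 kcal/mol. On this step the rule predicts 10.7 kcal/mol, the calculation finds 10.5 kcal/mol, 0.2 kcal/mol away, inside the margin. With the geometries unchanged, a better level, ωB97M-V/def2-TZVP, gives this step an electronic barrier of 22.4 kcal/mol.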